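`C[CH:11]=[O:1].C[C:5]1([CH3:10])O[CH2:13]1>>C[CH:11]([OH:1])[CH2:13]O[C:5](C)=[CH2:10]` is the first reaction and `C/[CH:14]=[CH:9]/O.C[NH:3][CH:8]=O>>C[CH:14]([CH:9](O)[CH:8]=O)[NH:3]C` is the second. Each drawing runs from its starting molecules on the left to its product on the right. Each label belongs to one drawing alone, so the two reactions are read apart, one bond at a time.

Start with the first reaction. Acetaldehyde, `C[CH:11]=[O:1]`, brings a carbonyl group: C11 is its carbon, bearing a methyl group and a hydrogen, and O1 is its oxygen. It meets `C[C:5]1([CH3:10])O[CH2:13]1`, an oxirane, whose three-membered ring is made of C5, C13 and an unlabelled oxygen. C5 is the substituted ring carbon and bears two methyl groups. One of these contains C10, and one of the hydrogens on C10 is here called H10. C13 is the ring methylene. Hydrogens sit on both methyl groups of the oxirane, on C13, on the methyl group of acetaldehyde and on C11.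

Two bonds form and two break. C13-C11 forms and joins the ring methylene to the carbonyl carbon. H10-O1 forms and puts the named hydrogen on the carbonyl oxygen. C5-C13 breaks, the carbon-carbon bond of the ring, and the ring opens there while its two carbon-oxygen bonds remain. C10-H10 breaks as well. C5-C10 rises to a double bond and C11-O1 drops to a single bond. All of these changes run round one closed path: at the transition state the reacting atoms C11, O1, H10, C10, C5 and C13 form a ring of six atoms.

At the end stands `C[CH:11]([OH:1])[CH2:13]O[C:5](C)=[CH2:10]`, an open chain with a hydroxyl group and a carbon-carbon double bond, and both groups are new to the drawing. O1 and H10 make up the hydroxyl group on C11, C5 and C10 make up the double bond of an enol ether, and the former ring oxygen links C13 to C5.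

All barriers here stand at ωB97M-V/def2-TZVP on geometries from B3LYP-D3(BJ)/def2-SVP in the gas phase; each barrier is counted from the separated molecules. A frequency calculation at B3LYP-D3(BJ)/def2-SVP gives the zero-point and thermal terms; the temperature is 298.15 K.

The barrier of the first reaction, kind by kind, in kcal/mol: 58.5 (electronic energy), 57.5 (with zero-point energy), 56.6 (enthalpy), 69.8 (free energy, harmonic, 1 atm), 68.3 (free energy, low modes after Grimme, 1 M).

The second reaction starts from an enol, `C/[CH:14]=[CH:9]/O`. C14 and C9 are the carbons of its double bond; C14 bears a methyl group and C9 a hydroxyl group. The enol meets `C[NH:3][CH:8]=O`, a formamide, in which C8 is the formyl carbon and N3 the amide nitrogen, bearing a methyl group and a hydrogen. Hydrogens sit on C14 and C9, on the hydroxyl oxygen, on both methyl groups, on N3 and on C8.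

Two bonds form and one breaks. C8-C9 forms and puts the formyl group on the enol carbon that bears the hydroxyl group. N3-C14 forms and puts the nitrogen on the enol carbon that bears the methyl group. N3-C8 breaks, the amide bond between nitrogen and formyl carbon. C9-C14 drops to a single bond. At the transition state the reacting atoms C8, C9, C14 and N3 form a ring of four atoms.

The product is `C[CH:14]([CH:9](O)[CH:8]=O)[NH:3]C`, an open chain. C14 now bears the methyl group and N3, C9 bears the hydroxyl group and the formyl group, and N3 keeps its hydrogen and its methyl group. The amide of the start has given way to a secondary amine and an aldehyde.

From electronic energy to free energy, the second reaction's barrier in kcal/mol reads 57.9 (electronic energy), 58.2 (zero-point energy added), 57.3 (enthalpy), 71.1 (free energy, harmonic, 1 atm), 69.3 (free energy, low modes after Grimme, 1 M).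

At 298.15 K a move of the standard state from 1 atm to 1 M takes 1.9 kcal/mol (RT ln 24.46) off both free-energy barriers: two molecules become one saddle point in each reaction. Apart from the standard state, the last step moves the first reaction's barrier by about +0.3 and the second's by about +0.1 kcal/mol: the low modes' treatment after Grimme.

Now the two drawings side by side. In each, the new carbon-carbon bond ends at a carbonyl carbon, and each product is an open chain with a hydroxyl group. The first reaction opens a three-membered ring; the second has no ring in any molecule drawn. Between heavy atoms, the bond that breaks is a carbon-carbon bond in the first reaction and a carbon-nitrogen bond in the second. The carbonyl oxygen of the first reaction ends in a hydroxyl group, while the formyl group of the second reaches the product whole. The first reaction is built from carbon, hydrogen and oxygen, and the second brings in a nitrogen as well.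

At the changing bonds themselves, one or more of the bonds that form or break in the first reaction end at a hydrogen atom, in the second reaction none does; both start from two molecules and end as one; the two are paired because their electronic barriers lie within 5.0 kcal/mol, their heavy atoms within three, they share no molecule and are not of one class. In electronic energy and in free energy (low modes after Grimme, 1 M) alike the two barriers lie within 1.0 kcal/mol of each other. Zero-point energy gives -1.3, the step to enthalpy 0.0, the step to free energy -0.6 and the last step +0.3 kcal/mol to the first reaction's barrier less the second's: in sum -1.6 kcal/mol, from +0.6 kcal/mol in electronic energy to -1.0 kcal/mol in free energy (low modes after Grimme, 1 M); a plus raises the first reaction's barrier against the second's. The largest of the four parts is that of zero-point energy; among pairs of this kind (a hydrogen at the changing bonds in one reaction alone; both from two molecules to one) chosen as this one is, computed alike, in which one step leads at all, it is that step in 57 of every 100. Zero-point energy shifts the first reaction's barrier by -1.0 and the second reaction's by +0.3 kcal/mol; the lower of the two steps is the first reaction's.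

C10-H10 sits in one of the two methyl groups on the ring carbon C5 of the oxirane. Before anything changes the first reaction has twelve bonds to hydrogen as drawn, the second eleven. The first reaction has twelve modes above 2,500 cm-1 in the two separate molecules and eleven at the saddle point; the second has eleven and eleven; in both the first count equals the number of bonds to hydrogen atoms; in the first reaction one bond to hydrogen breaks, C10-H10, and one such mode is missing at the saddle point; in the second reaction none breaks and none is missing. The modes above 2,500 cm-1 move the first reaction's barrier by -4.0 and the second's by -0.6 kcal/mol: the first reaction's part is the lower; all other modes together move the first's by +3.0 and the second's by +0.9 kcal/mol. The zero-point step is the lower where a hydrogen is among the atoms whose bonds form or break, as in 67 of 100 pairs of this kind; here every pair of the kind is counted, whichever step leads, and only the two zero-point steps are compared. In the first reaction one stretch of a bond to hydrogen, a mode above 2,500 cm-1, is there in the two separate molecules and not at the saddle point: that of the bond that breaks; its zero-point energy comes off the barrier; all other modes together close again 2.1 kcal/mol of the gap of 3.4 kcal/mol that the modes above 2,500 cm-1 put between the two zero-point steps.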